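`CC(C)O[C:3](=[O:9])[CH2:7][SiH:2](C)C>>CC(C)O[C:3]([O:9][SiH:2](C)C)=[CH2:7]`

`C[SiH:2](C)[CH2:7][CH:3]=[O:9]>>C[SiH:2](C)[O:9][CH:3]=[CH2:7]`

Taken from left to right as drawn, the one reaction is a 1,3-shift of a silyl group from carbon to oxygen and so is the other.

One group separates the two structures: the isopropoxy member carries an isopropoxy group on C3, where the hydrogen member carries a hydrogen atom. The left-hand side of the isopropoxy member is an ester, with its carbonyl carbon C3 double-bonded to O9 and single-bonded to the methylene carbon C7, and C7 bears the dimethylsilyl group through Si2. The left-hand side of the hydrogen member is the corresponding aldehyde. On the right-hand side of each member, the dimethylsilyl group stands on O9 and C7 is a terminal methylene. The changes in bonding are shared by both members: the Si2-O9 bond forms, Si2-C7 is lost, C7-C3 rises to a double bond, and C3-O9 drops to a single bond. The changed group stands on C3 on both sides of each reaction, directly on an atom whose bonds change. C3 is next to O9 and C7, the two atoms that hold Si2 on one side or the other. In the isopropoxy group, the oxygen is bonded to C3 and the isopropyl carbons lie beyond that oxygen.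

Right-hand side less left-hand side, taken between the reactant and the product, each at its lowest located minimum: that is either member's reaction energy; lower means more negative or less positive, and a lower member is named only where the two differ by more than 1.0 kcal/mol; the same structures, those optimised in the gas phase, are used in both media; neither the kind of energy nor the level changes: each number is an electronic reaction energy at B3LYP-D3(BJ)/def2-SVP.

In the gas phase the isopropoxy member shows a reaction energy of 6.0 kcal/mol, the hydrogen member one of -9.5 kcal/mol: a difference of 15.5 kcal/mol, and the hydrogen member lies lower.

The isopropoxy member has a reaction energy of 6.8 kcal/mol in a conductor-like polarizable continuum model of toluene, the hydrogen member one of -8.5 kcal/mol; the difference comes to 15.3 kcal/mol, and the lower value belongs to the hydrogen member.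

Subtracting the isopropoxy member's reaction energy from the hydrogen member's gives the energy of a formal exchange: the hydrogen member's reaction forwards, the isopropoxy member's backwards.

Putting the conductor-like model of toluene in place of the gas phase shifts the isopropoxy member's reaction energy by +0.8 kcal/mol and the hydrogen member's by +1.0 kcal/mol; the difference reads -15.5 kcal/mol in the gas phase and -15.3 kcal/mol in the conductor-like model of toluene and so changes by 0.2 kcal/mol.

In this class, where 196 pairs of 185 reactions are counted, 0.2 kcal/mol is the median size of a difference's change, 1.0 kcal/mol that of a reaction energy's shift; in eight pairs out of ten the change is 0.4 kcal/mol or less; of 145 pairs with a lower member in the gas phase, that member is still the lower in the conductor-like model of toluene in 143, the other one in none, and the call is too close in 2; that count includes this pair.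

For a pair of the class that was not counted, the difference in the gas phase is kept as the estimate in the conductor-like model of toluene, with 0.4 kcal/mol either way covering eight cases out of ten; the lower member stays the lower in 143 of 145 pairs that can be ranked; for a single reaction energy the median shift is 1.0 kcal/mol, two times the difference's 0.2 kcal/mol or more; the accuracy of the continuum model is not what these counts test.

Carried over unchanged, this pair's difference would be off by 0.2 kcal/mol, within the 0.4 kcal/mol allowed; the hydrogen member stays the lower member, in the gas phase and in the conductor-like model of toluene.

How often such an estimate holds was counted on some computed cases of the class; for further cases it may hold less often.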